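How far is the barrier of this step corrected between its two kinds of energy, and what margin do I keep on a further step of the same sort?

Start from the drawing, where an amidine group and a carboxylic acid group both sit on a carbon that also carries a methylene end: `[H]/N=[C:3](/N)[C:1](=C)[C:4](O)=[O:7]>>[H]/N=[C:3](/N)[O:7][C:4](O)=[C:1]=C`. A carbon-oxygen bond forms, a carbon-carbon bond breaks, a carbon-carbon single bond becomes a double bond and a carbon-oxygen double bond becomes a single bond: this pattern the step shares with the other members of its class, steps that start from one molecule, all from two public data sets, all recomputed at one level. The class takes in which changing bonds share an atom and leaves out all else in a structure; in size the members go up to 10 non-hydrogen atoms.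

C1 is the carbon shared by both groups, joined to the methylene end by a double bond. C3 is the amidine carbon, which bears an imine nitrogen and an amino nitrogen. C4 is the acid carbon, which bears a hydroxyl group and the carbonyl oxygen O7. The reacting atoms are linked in the sequence O7, C4, C1, C3, with O7 and C3 at the two ends. At the saddle point C3, C1, C4 and O7 form a ring of four atoms. C3-O7 forms and C3-C1 breaks. C4-C1 rises to a double bond and C4-O7 drops to a single bond. The product is an allene: C1 now has double bonds on both sides, and O7 links C4 to the amidine carbon.

B3LYP-D3(BJ)/def2-SVP, gas phase, for energies, geometries and harmonic frequencies alike; in this class one molecule passes through the saddle point, and both barriers count from the minimum at the reactant end of the path. Zero-point energy is what a molecule's vibrations keep at absolute zero; a barrier takes in its change from starting point to saddle point. The electronic barrier of this step, 86.5 kcal/mol, becomes 82.3 kcal/mol with zero-point energy: the correction amounts to -4.2 kcal/mol. The class is counted over 244 steps: their median correction is -2.4 kcal/mol, and four in five of them fall between -3.3 kcal/mol and -1.3 kcal/mol; the step told here lies under that range. To estimate a further step of this class, take 2.4 kcal/mol off its electronic barrier and expect to be within 1.1 kcal/mol, as for at least four in five counted steps. Checked on this step itself: 84.1 kcal/mol from the rule, 82.3 kcal/mol from the calculation, a distance of 1.8 kcal/mol, outside the margin.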